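`CC(C)[C:3]#[N+:4][O-:8].C/[CH:9]=[CH:7]/C=O>>CC(C)[C:3]1=[N:4][O:8][C@@H:7](C=O)[C@@H:9]1C`

`CC(C)[C:3]#[N+:4][O-:8].C/[CH:9]=[CH:7]/C(F)(F)F>>CC(C)[C:3]1=[N:4][O:8][C@@H:7](C(F)(F)F)[C@@H:9]1C`

As drawn, from left to right, either reaction is a 1,3-dipolar cycloaddition of a nitrile oxide to an alkene.

The formyl member and the trifluoromethyl member differ in one group, the substituent on C7: a formyl group in the formyl member, a trifluoromethyl group in the trifluoromethyl member. Everything else in the drawings is common to both. The nitrile oxide carries an isopropyl group on C3; C3 is triply bonded to N4, which bears a formal positive charge, and N4 is singly bonded to O8, which bears a formal negative charge. The alkene partner has a C9-C7 double bond, with a methyl group on C9 and the varied group on C7, and each of these two carbons also bears one hydrogen. In both reactions two bonds form, C3-C9 and O8-C7. None of the drawn bonds breaks: C3-N4 drops to a double bond, and C9-C7 drops to a single bond. The varied group stands directly on a reacting atom, C7, one end of the new O8-C7 bond. Each product is an isoxazoline, a neutral five-membered ring running C3, N4, O8, C7, C9, with the isopropyl group on C3, the methyl group on C9 and, on C7, the formyl group in the formyl member's product and the trifluoromethyl group in the trifluoromethyl member's product.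

The zero of both barriers is the separated molecules; the kind of energy and the medium stay the same throughout: electronic energy, in the gas phase; a gap is called only where it is larger than 1.0 kcal/mol; the energies at both levels rest on the geometries optimised at B3LYP-D3(BJ)/def2-SVP.

For the formyl member the barrier at B3LYP-D3(BJ)/def2-SVP is 6.7 kcal/mol, for the trifluoromethyl member it is 9.4 kcal/mol; the gap is 2.7 kcal/mol, and the lower barrier is the formyl member's.

The formyl member's barrier stands at 11.0 kcal/mol and the trifluoromethyl member's at 13.2 kcal/mol at B3LYP-D3(BJ)/def2-TZVP: the two lie 2.2 kcal/mol apart, and the formyl member has the lower barrier.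

From B3LYP-D3(BJ)/def2-SVP to B3LYP-D3(BJ)/def2-TZVP the formyl member's barrier moves by +4.3 kcal/mol and the trifluoromethyl member's by +3.8 kcal/mol; the gap, the trifluoromethyl member's barrier less the formyl member's, goes from +2.7 kcal/mol to +2.2 kcal/mol: a move of 0.5 kcal/mol.

Over 781 counted pairs, made of 884 reactions of this class, a single barrier moves by a median of 2.8 kcal/mol, the gap of a pair by a median of 0.3 kcal/mol, signs left aside; eight of ten gaps keep within 0.7 kcal/mol; among the 445 pairs with a called gap at B3LYP-D3(BJ)/def2-SVP the order is the same at B3LYP-D3(BJ)/def2-TZVP for 378, the other way round for none and too close to call for 67; this pair is among those counted.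

If a further pair of this class is in question, the gap at B3LYP-D3(BJ)/def2-SVP stands for the gap at B3LYP-D3(BJ)/def2-TZVP, give or take 0.7 kcal/mol in eight cases of ten; against a gap's 0.3 kcal/mol, a barrier's own median move is 2.8 kcal/mol: twice as much or more; none of these numbers says how accurate either level is.

This pair's own move of the gap, 0.5 kcal/mol, lies within the 0.7 kcal/mol of eight in ten; the pair's order holds: the formyl member has the lower barrier at B3LYP-D3(BJ)/def2-SVP and at B3LYP-D3(BJ)/def2-TZVP.

How often such an estimate holds was counted on some computed cases of the class; for further cases it may hold less often.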